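`C[Si](C)(C)C[C@H:1](C)[C:8](=O)[N:2]=[N+:6]=[N-:7]`

C1-N2 has to form, C1-C8 has to break and N2-N6 has to break. In the same step C8-N2 rises to a double bond, and N6 with N7 leaves as `N#N`. Read as a synthetic chemist reads it, the acyl azide `C[C@@H:1](C[Si](C)(C)C)[C:8](=O)[N:2]=[N+:6]=[N-:7]` becomes the isocyanate `C[C@@H:1](C[Si](C)(C)C)[N:2]=[C:8]=O`: C1, which carries a methyl group and the trimethylsilylmethyl group, moves from C8 over to N2. The silicon end of the chain stays as drawn.

The saddle point and the minima on both sides were optimised at B3LYP-D3(BJ)/def2-SVP in gas phase. Every other level here is a single point on those structures. When I plan a route, the barrier I read is a barrier at some level. How high is the climb for this shift? How far apart do the levels put it? And what does the reaction energy come to at each of them?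

Barriers are counted from the reactant at its lowest located minimum; unless something else is named they are given in electronic energy, in the gas phase, at B3LYP-D3(BJ)/def2-SVP. The optimisation itself leaves us with a 35.5 kcal/mol barrier in electronic energy above the reactant at its lowest located minimum at B3LYP-D3(BJ)/def2-SVP in the gas phase. Two single points keep the basis set of the optimisation. One of them brings a 33.9 kcal/mol barrier in electronic energy above the reactant at its lowest located minimum at B3LYP/def2-SVP//B3LYP-D3(BJ)/def2-SVP in the gas phase. The other brings a 38.3 kcal/mol barrier in electronic energy above the reactant at its lowest located minimum at ωB97X-D/def2-SVP//B3LYP-D3(BJ)/def2-SVP in the gas phase. Two more use a second basis set. The first of this pair arrives at a 30.9 kcal/mol barrier in electronic energy above the reactant at its lowest located minimum at B3LYP-D3(BJ)/6-31G(d)//B3LYP-D3(BJ)/def2-SVP in the gas phase. Its partner arrives at a 32.6 kcal/mol barrier in electronic energy above the reactant at its lowest located minimum at M06-2X/6-31G(d)//B3LYP-D3(BJ)/def2-SVP in the gas phase. A third basis set completes the series with a 34.1 kcal/mol barrier in electronic energy above the reactant at its lowest located minimum at PBE0-D3(BJ)/def2-TZVP//B3LYP-D3(BJ)/def2-SVP in the gas phase.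

Now the far end of the step, where the isocyanate and nitrogen have parted. The optimisation's own level comes out with a reaction energy in electronic energy between the separate, relaxed molecules of the two sides at B3LYP-D3(BJ)/def2-SVP in the gas phase that comes to -44.5 kcal/mol. Its two companions in basis set supply a reaction energy in electronic energy between the separate, relaxed molecules of the two sides at B3LYP/def2-SVP//B3LYP-D3(BJ)/def2-SVP in the gas phase that comes to -48.5 kcal/mol and a reaction energy in electronic energy between the separate, relaxed molecules of the two sides at ωB97X-D/def2-SVP//B3LYP-D3(BJ)/def2-SVP in the gas phase that comes to -46.6 kcal/mol. The second basis set brings a reaction energy in electronic energy between the separate, relaxed molecules of the two sides at B3LYP-D3(BJ)/6-31G(d)//B3LYP-D3(BJ)/def2-SVP in the gas phase that comes to -45.3 kcal/mol and a reaction energy in electronic energy between the separate, relaxed molecules of the two sides at M06-2X/6-31G(d)//B3LYP-D3(BJ)/def2-SVP in the gas phase that comes to -50.0 kcal/mol. The remaining level contributes a reaction energy in electronic energy between the separate, relaxed molecules of the two sides at PBE0-D3(BJ)/def2-TZVP//B3LYP-D3(BJ)/def2-SVP in the gas phase that comes to -44.4 kcal/mol.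

What I carry away for the climb is the gap from the optimisation's own level, taken in the same order. Within the basis set of the optimisation, set against B3LYP-D3(BJ)/def2-SVP, B3LYP/def2-SVP//B3LYP-D3(BJ)/def2-SVP lowers the barrier, counted from the reactant at its lowest located minimum, by 1.6 kcal/mol, both in electronic energy in the gas phase. In that basis set again, set against B3LYP-D3(BJ)/def2-SVP, ωB97X-D/def2-SVP//B3LYP-D3(BJ)/def2-SVP raises the barrier, counted from the reactant at its lowest located minimum, by 2.7 kcal/mol, both in electronic energy in the gas phase. With the second basis set, set against B3LYP-D3(BJ)/def2-SVP, B3LYP-D3(BJ)/6-31G(d)//B3LYP-D3(BJ)/def2-SVP lowers the barrier, counted from the reactant at its lowest located minimum, by 4.6 kcal/mol, both in electronic energy in the gas phase. Still with that basis set, set against B3LYP-D3(BJ)/def2-SVP, M06-2X/6-31G(d)//B3LYP-D3(BJ)/def2-SVP lowers the barrier, counted from the reactant at its lowest located minimum, by 3.0 kcal/mol, both in electronic energy in the gas phase. Finally, with the third basis set, set against B3LYP-D3(BJ)/def2-SVP, PBE0-D3(BJ)/def2-TZVP//B3LYP-D3(BJ)/def2-SVP lowers the barrier, counted from the reactant at its lowest located minimum, by 1.5 kcal/mol, both in electronic energy in the gas phase. Outside that comparison, ωB97M-V/def2-TZVP, which benchmarks usually find more accurate, gives this step a barrier of 27.4 kcal/mol and a reaction energy of -53.7 kcal/mol on the same geometries.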